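Let's begin with the reaction as drawn: `CS(=O)(=O)[C:9]([CH:8]=[CH2:3])=[CH2:5].C/[CH:6]=[CH:4]\[N+](=O)[O-]>>CS(=O)(=O)[C:9]1=[CH:8][CH2:3][C@H:4]([N+](=O)[O-])[C@H:6](C)[CH2:5]1`. Which bonds have to be made? Two bonds form, C3-C4 and C5-C6, and both of them link the two molecules. C3 and C5 are the methylene ends of the molecule that carries the sulfonyl group; C4 and C6 are the two carbons of the other molecule's double bond, with the nitro group on C4 and the methyl group on C6. And which bonds have to be broken? You can read off the drawing that no two bonded atoms end up apart. Instead, C3-C8 drops to a single bond, C9-C5 drops to a single bond and C4-C6 drops to a single bond, while C8-C9 rises to a double bond. In the product as drawn, C3, C4, C6, C5, C9 and C8 make up a ring of six atoms, with the sulfonyl group on C9.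

As drawn, from left to right, this step is a Diels-Alder reaction.

The calculation locates a saddle point at which the reacting atoms form a ring of six atoms, and its shape is endo, with the nitro group as the reference group. This saddle point and the minima on both sides were optimised at B3LYP-D3(BJ)/def2-SVP in the gas phase, and every other level you meet here is a single point on those geometries. What is open? How high is the barrier, and how far does that number differ from level to level? And what is the reaction energy at each level?

What follows is electronic energy at B3LYP-D3(BJ)/def2-SVP in the gas phase, with each barrier counted from the separated molecules, wherever nothing else is named.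

Take the shifts one at a time. For the first single point, going from B3LYP-D3(BJ)/def2-SVP to B3LYP/6-31G(d)//B3LYP-D3(BJ)/def2-SVP, in electronic energy in the gas phase, raises the barrier, counted from the separated molecules, by 11.8 kcal/mol. What is the dispersion term worth at this saddle point? At B3LYP-D3(BJ)/def2-SVP, in electronic energy, the D3(BJ) dispersion term lowers the barrier, counted from the separated molecules, by 11.9 kcal/mol. Now take the next single point, where going from B3LYP-D3(BJ)/def2-SVP to M06-2X/6-31G(d)//B3LYP-D3(BJ)/def2-SVP, in electronic energy in the gas phase, raises the barrier, counted from the separated molecules, by 2.9 kcal/mol. Here is another one: going from B3LYP-D3(BJ)/def2-SVP to PBE0-D3(BJ)/def2-TZVP//B3LYP-D3(BJ)/def2-SVP, in electronic energy in the gas phase, raises the barrier, counted from the separated molecules, by 2.1 kcal/mol. For the last single point, going from B3LYP-D3(BJ)/def2-SVP to ωB97X-D/def2-TZVP//B3LYP-D3(BJ)/def2-SVP, in electronic energy in the gas phase, raises the barrier, counted from the separated molecules, by 8.4 kcal/mol.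

And the barriers themselves, in the same order of levels? The barrier in electronic energy above the separated molecules in the gas phase, always with the saddle point and the minima on both sides as optimised at B3LYP-D3(BJ)/def2-SVP, comes to 9.7 kcal/mol at B3LYP-D3(BJ)/def2-SVP, 21.5 kcal/mol at B3LYP/6-31G(d), 21.6 kcal/mol at B3LYP/def2-SVP, 12.6 kcal/mol at M06-2X/6-31G(d), 11.8 kcal/mol at PBE0-D3(BJ)/def2-TZVP and 18.1 kcal/mol at ωB97X-D/def2-TZVP.

Now the reaction energies, level by level, in that same order. You begin at the geometry's own level with a reaction energy that comes to -52.8 kcal/mol between the separate, relaxed molecules of the two sides, in electronic energy at B3LYP-D3(BJ)/def2-SVP in the gas phase. The list continues with a reaction energy that comes to -43.9 kcal/mol between the separate, relaxed molecules of the two sides, in electronic energy at B3LYP/6-31G(d)//B3LYP-D3(BJ)/def2-SVP in the gas phase and a reaction energy that comes to -44.3 kcal/mol between the separate, relaxed molecules of the two sides, in electronic energy at B3LYP/def2-SVP//B3LYP-D3(BJ)/def2-SVP in the gas phase. Next stands a reaction energy that comes to -58.5 kcal/mol between the separate, relaxed molecules of the two sides, in electronic energy at M06-2X/6-31G(d)//B3LYP-D3(BJ)/def2-SVP in the gas phase. Then come a reaction energy that comes to -56.8 kcal/mol between the separate, relaxed molecules of the two sides, in electronic energy at PBE0-D3(BJ)/def2-TZVP//B3LYP-D3(BJ)/def2-SVP in the gas phase and a reaction energy that comes to -53.8 kcal/mol between the separate, relaxed molecules of the two sides, in electronic energy at ωB97X-D/def2-TZVP//B3LYP-D3(BJ)/def2-SVP in the gas phase.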